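`COc1cccc[c:6]1[O:9]/[CH:4]=[N:7]/C`

A methoxy group sits on the ring carbon next to C6, a methyl group sits on N7, and C4 carries one hydrogen: that much the drawing shows, `COc1cccc[c:6]1[O:9]/[CH:4]=[N:7]/C>>COc1cccc[c:6]1[N:7](C)[CH:4]=[O:9]`. The ring has six carbon atoms. On the left of the arrow, O9 stands between C6 and C4, and C4 is double-bonded to N7. On the right, N7 is bonded to C6, C4 and the methyl carbon, and O9 is bonded to C4 alone. Which bonds must change? C6-N7 forms and C6-O9 breaks. C4-N7 drops to a single bond, and O9-C4 rises to a double bond. As drawn, from left to right, this step is a Chapman rearrangement.

The drawing stops there, and a sceptic should keep what comes next apart from what was read off it. The forecaster reasoned that the ring would offer no withdrawing group to ease negative charge at C6. It judged that the methoxy group would give no help either. The forecaster reasoned that N7 should attack C6 as a nucleophile. The forecaster expected C6-N7 to change before C6-O9. The path was expected to run in two stages, attack and then departure of O9. The forecaster argued that the tie between O9, C4, N7 and C6 would place the transition state near the middle of the path.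

Now the test, and its terms. Unless the sentence names something else, read every energy as electronic energy at B3LYP-D3(BJ)/def2-SVP in the gas phase and every barrier as measured from the minimum at the reactant end of the path. Throughout, by bond order is meant the Wiberg bond order in the IAO basis.

Where do C6-N7 and C6-O9 stand on the climb? 23% into the stretch of the path in which the bonds change, the electronic energy at B3LYP-D3(BJ)/def2-SVP in the gas phase stands at 35.6 kcal/mol above the minimum at the reactant end of the path; C6-N7 is 2.05 Å long (bond order 0.19), C6-O9 is 1.56 Å long (0.81).

Where does the transition state lie? The transition state is reached at 46% of the stretch of the path in which the bonds change. As for its position, the blind forecast that the transition state would be central holds: at the transition state the two forming and breaking bonds stand, on average, at 47% of their change in bond order; under 40% counts as early and over 60% as late, so it is central; the per cent of the stretch measures something else, the place on the way.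

Do C6-N7 and C6-O9 change together or one after the other? C6-N7 has made half of its change by 47% of the stretch of the path in which the bonds change, and C6-O9 has made half of its change by 49% of that stretch. The blind forecast that C6-N7 would change before C6-O9 along the path stays open: the calculation does not settle it.

And the shape of the path? The forecast that the path would run in two stages does not hold: the path runs in one stage.

How high is the saddle? The calculation gives a 46.8 kcal/mol barrier above the minimum at the reactant end of the path, in electronic energy at ωB97M-V/def2-TZVP//B3LYP-D3(BJ)/def2-SVP in the gas phase. The path's own figure is a 45.3 kcal/mol barrier above the minimum at the reactant end of the path, in electronic energy at B3LYP-D3(BJ)/def2-SVP in the gas phase. The blind forecast of 38.0 kcal/mol for the barrier in electronic energy above the minimum at the reactant end of the path at B3LYP-D3(BJ)/def2-SVP in the gas phase proved 7.3 kcal/mol too low.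

How much is left of C6-O9 beyond the saddle? 74% into the stretch of the path in which the bonds change, the electronic energy at B3LYP-D3(BJ)/def2-SVP in the gas phase stands at 28.8 kcal/mol above the minimum at the reactant end of the path; C6-N7 is 1.68 Å long (bond order 0.82), C6-O9 is 2.02 Å long (0.17). The path goes on beyond the point at 74% of that stretch: the energy there is still 49.2 kcal/mol above the minimum at the product end of the path. The calculation assigns the step a -20.4 kcal/mol reaction energy between the minima at the two ends of the path, in electronic energy at B3LYP-D3(BJ)/def2-SVP in the gas phase.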